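What is the barrier of the step `Fc1c(F)c(F)c([N:3]=[N+:9]=[N-:1])c(F)c1F.CC(=O)[C:2]#[CH:6]>>CC(=O)[c:2]1[n:1][n:9][n:3](-c2c(F)c(F)c(F)c(F)c2F)[cH:6]1`, and how does the number vary with its starting point and its level of theory?

The azide nitrogen N3 carries the pentafluorophenyl ring, N9 is the central nitrogen and N1 is the terminal one. The alkyne carbon C2 carries the acetyl group, and C6 carries a hydrogen. Two bonds form, N3-C6 and N1-C2. The product holds a five-membered ring of three nitrogens and two carbons. The step drawn here, read from left to right, is a 1,3-dipolar cycloaddition of an azide to an alkyne.

The forecaster reasoned that the acetyl group would lower the empty orbital of the alkyne and make it a good partner for the filled orbital of the azide. It reasoned that the fluorinated ring would lower the filled orbital of the azide as well. The forecaster thought that this would partly cancel the benefit. The forecaster concluded that the barrier would be only moderately lowered compared with an unactivated pair. The forecaster expected a strongly negative reaction energy. It reasoned that two pi bonds would give way to two new single bonds and that the new ring would bring stabilisation of its own. It thought that the azide would shed its inherent instability. It judged that conjugation of the acetyl group with the ring would add a little more.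

Unless something else is named, barriers are counted from the separated molecules and given in electronic energy, in the gas phase, at ωB97M-V/def2-TZVP//B3LYP-D3(BJ)/def2-SVP. The calculation arrives at a barrier that comes to 15.8 kcal/mol above the separated molecules, in electronic energy at ωB97M-V/def2-TZVP//B3LYP-D3(BJ)/def2-SVP in the gas phase. On the height of this climb, the blind forecast of 18.5 kcal/mol for the barrier in electronic energy above the separated molecules at ωB97M-V/def2-TZVP//B3LYP-D3(BJ)/def2-SVP in the gas phase proved 2.7 kcal/mol too high.

The two partners also form a complex, and the same saddle point then has a barrier that comes to 22.9 kcal/mol above the complex of the two partners, in electronic energy at ωB97M-V/def2-TZVP//B3LYP-D3(BJ)/def2-SVP in the gas phase. How far apart do the two starting points lie? Counted from the complex of the two partners the barrier in electronic energy at B3LYP-D3(BJ)/def2-SVP in the gas phase is 9.2 kcal/mol higher than counted from the separated molecules. One caution: in a basis of this size each partner borrows the other's basis functions once the two are close, which lowers the complex and the transition state by a few kcal/mol against the separated molecules (basis-set superposition).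

Next comes the level of theory. With the saddle point and the minima on both sides kept as optimised at B3LYP-D3(BJ)/def2-SVP, the barrier in electronic energy above the separated molecules in the gas phase comes to 10.1 kcal/mol at B3LYP-D3(BJ)/def2-SVP, 13.7 kcal/mol at B3LYP-D3(BJ)/def2-TZVP, 12.8 kcal/mol at PBE0-D3(BJ)/def2-TZVP, 18.1 kcal/mol at ωB97X-D/def2-TZVP and 15.8 kcal/mol at ωB97M-V/def2-TZVP. Each shift below has the level of the geometries as its reference. First, going from B3LYP-D3(BJ)/def2-SVP to B3LYP-D3(BJ)/def2-TZVP//B3LYP-D3(BJ)/def2-SVP, in electronic energy in the gas phase, raises the barrier, counted from the separated molecules, by 3.6 kcal/mol. Next, going from B3LYP-D3(BJ)/def2-SVP to PBE0-D3(BJ)/def2-TZVP//B3LYP-D3(BJ)/def2-SVP, in electronic energy in the gas phase, raises the barrier, counted from the separated molecules, by 2.7 kcal/mol. Last, going from B3LYP-D3(BJ)/def2-SVP to ωB97X-D/def2-TZVP//B3LYP-D3(BJ)/def2-SVP, in electronic energy in the gas phase, raises the barrier, counted from the separated molecules, by 8.0 kcal/mol.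

The path leads on to the product. The step has a -69.0 kcal/mol reaction energy between the minima at the two ends of the path, in electronic energy at ωB97M-V/def2-TZVP//B3LYP-D3(BJ)/def2-SVP in the gas phase. The same two minima show a -66.0 kcal/mol reaction energy between the minima at the two ends of the path, in electronic energy at B3LYP-D3(BJ)/def2-SVP in the gas phase. The separate molecules show a -76.1 kcal/mol reaction energy between the separate, relaxed molecules of the two sides, in electronic energy at ωB97M-V/def2-TZVP//B3LYP-D3(BJ)/def2-SVP in the gas phase. The blind forecast of -62.0 kcal/mol for the reaction energy in electronic energy between the separate, relaxed molecules of the two sides at ωB97M-V/def2-TZVP//B3LYP-D3(BJ)/def2-SVP in the gas phase proved 14.1 kcal/mol too high.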